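Two bonds have to change in `c1cncc(C/[C:9](=[O+:5]/[O-:1])[CH2:6]c2cccnc2)c1>>c1cncc(C/[C:9]([O:5][OH:1])=[CH:6]\c2cccnc2)c1`. H6-O1 forms. H6-C6 breaks.

As drawn, from left to right, this step is a 1,4-shift of a hydrogen from the syn alkyl group of a carbonyl oxide to its end oxygen.

As drawn, C9 carries O5, O5 bears the formal positive charge and the terminal O1 bears the formal negative charge. C6 is bonded to C9 and holds H6 and a pyridine ring. C6-C9 rises to a double bond. C9-O5 drops to a single bond. The product has a neutral chain of C9, O5, O1 and H6, with both formal charges gone.

The saddle point and the minima on both sides were optimised at B3LYP-D3(BJ)/def2-SVP in the gas phase, and each further level is a single point on those geometries. How high is the barrier, what is the reaction energy, and how far do these numbers differ from level to level?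

Energies are given in electronic energy at B3LYP-D3(BJ)/def2-SVP in the gas phase, unless something else is named, and a barrier is counted from the reactant at its lowest located minimum. The calculation gives a 14.3 kcal/mol barrier in electronic energy above the reactant at its lowest located minimum at B3LYP-D3(BJ)/def2-SVP in the gas phase. The two sides of the step stand apart by a reaction energy of -16.0 kcal/mol in electronic energy between the separate, relaxed molecules of the two sides at B3LYP-D3(BJ)/def2-SVP in the gas phase.

What comes out at B3LYP-D3(BJ)/def2-TZVP? On those geometries the step has a 14.5 kcal/mol barrier in electronic energy above the reactant at its lowest located minimum at B3LYP-D3(BJ)/def2-TZVP//B3LYP-D3(BJ)/def2-SVP in the gas phase. For the two sides it has a reaction energy of -16.5 kcal/mol in electronic energy between the separate, relaxed molecules of the two sides at B3LYP-D3(BJ)/def2-TZVP//B3LYP-D3(BJ)/def2-SVP in the gas phase. In electronic energy in the gas phase, the change from B3LYP-D3(BJ)/def2-SVP to B3LYP-D3(BJ)/def2-TZVP//B3LYP-D3(BJ)/def2-SVP moves the barrier, counted from the reactant at its lowest located minimum, by 0.2 kcal/mol, which counts as about the same.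

And at B3LYP/def2-SVP? On these structures the saddle point comes to a 13.8 kcal/mol barrier in electronic energy above the reactant at its lowest located minimum at B3LYP/def2-SVP//B3LYP-D3(BJ)/def2-SVP in the gas phase. The two sides show a reaction energy of -17.1 kcal/mol in electronic energy between the separate, relaxed molecules of the two sides at B3LYP/def2-SVP//B3LYP-D3(BJ)/def2-SVP in the gas phase. In electronic energy in the gas phase, the change from B3LYP-D3(BJ)/def2-SVP to B3LYP/def2-SVP//B3LYP-D3(BJ)/def2-SVP moves the barrier, counted from the reactant at its lowest located minimum, by 0.5 kcal/mol, which counts as about the same.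

Which numbers belong to B3LYP/6-31G(d)? Here the step has a 16.0 kcal/mol barrier in electronic energy above the reactant at its lowest located minimum at B3LYP/6-31G(d)//B3LYP-D3(BJ)/def2-SVP in the gas phase. Its two sides stand at a reaction energy of -13.9 kcal/mol in electronic energy between the separate, relaxed molecules of the two sides at B3LYP/6-31G(d)//B3LYP-D3(BJ)/def2-SVP in the gas phase. In electronic energy in the gas phase, the change from B3LYP-D3(BJ)/def2-SVP to B3LYP/6-31G(d)//B3LYP-D3(BJ)/def2-SVP raises the barrier, counted from the reactant at its lowest located minimum, by 1.7 kcal/mol.

Two further functionals remain, and M06-2X/6-31G(d) is the next to ask about. On the same geometries the step shows a 16.1 kcal/mol barrier in electronic energy above the reactant at its lowest located minimum at M06-2X/6-31G(d)//B3LYP-D3(BJ)/def2-SVP in the gas phase. For the whole step it has a reaction energy of -17.6 kcal/mol in electronic energy between the separate, relaxed molecules of the two sides at M06-2X/6-31G(d)//B3LYP-D3(BJ)/def2-SVP in the gas phase. In electronic energy in the gas phase, the change from B3LYP-D3(BJ)/def2-SVP to M06-2X/6-31G(d)//B3LYP-D3(BJ)/def2-SVP raises the barrier, counted from the reactant at its lowest located minimum, by 1.8 kcal/mol.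

What remains is ωB97X-D/def2-TZVP. The saddle point here comes to a 14.4 kcal/mol barrier in electronic energy above the reactant at its lowest located minimum at ωB97X-D/def2-TZVP//B3LYP-D3(BJ)/def2-SVP in the gas phase. The two sides show a reaction energy of -17.4 kcal/mol in electronic energy between the separate, relaxed molecules of the two sides at ωB97X-D/def2-TZVP//B3LYP-D3(BJ)/def2-SVP in the gas phase. In electronic energy in the gas phase, the change from B3LYP-D3(BJ)/def2-SVP to ωB97X-D/def2-TZVP//B3LYP-D3(BJ)/def2-SVP moves the barrier, counted from the reactant at its lowest located minimum, by 0.1 kcal/mol, which counts as about the same.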